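The exam question: for the step `CCO[CH:5]=[C:6](C)C.C[C:8](=[O:3])[O:2][OH:4]>>CCO[C@@H:5]1[C:6](C)(C)[O:4]1.C[C:8]([OH:3])=[O:2]`, how high is the barrier, how long are the changing bonds at the transition state, and what does that transition state look like?

On seeing the structures the forecaster thought that the ethoxy group on C5 and the two methyl groups on C6 should make the C5-C6 double bond very electron-rich. As drawn, from left to right, this step is an epoxidation of an alkene by a peracid (the Prilezhaev reaction). Partner A is `CCO[CH:5]=[C:6](C)C`, which bears C5 and C6, and partner B is `C[C:8](=[O:3])[O:2][OH:4]`, which bears O2, O3, O4, C8 and H4. The first product, `CCO[C@H:5]1[O:4][C:6]1(C)C`, holds a three-membered ring with one oxygen atom in it, and the second product is `C[C:8](=[O:2])[OH:3]`. Three bonds form: C5-O4, C6-O4 and H4-O3. Two bonds break: O4-H4 and O4-O2.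

The forecaster reasoned that the three donor groups acting together should bring the barrier down. It reasoned that the ethoxy oxygen in particular would raise the highest occupied orbital of the double bond. It expected a strongly exothermic step with a strongly nucleophilic double bond. The forecaster concluded that the transition state should therefore come early. It expected O4-O2 to have stretched only modestly at that point, since the new carbon-oxygen bonds should still be long. It expected H4 to stay on O4 at the saddle point, with the shift to O3 coming only once O4-O2 had broken.

Now to the calculation. In it the path has a single stage, and the saddle point carries a single imaginary frequency of 357i cm-1. Looking at the motion in that mode, of the stretching of the several forming and breaking bonds in the imaginary mode, C6-O4 makes up 38%, and of the stretching of the several forming and breaking bonds in the imaginary mode, O4-H4 makes up 0%.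

The lengths come next, beginning with the bond that joins the two peroxide oxygens. O4-O2 starts from an O4-O2 distance of 1.43 Å at the reactant end of the path, and the saddle point has an O4-O2 distance of 1.79 Å at the transition state. The forecast of 1.85 Å for O4-O2 proved 0.06 Å too long, which counts as a hit.

The bond from O4 to its hydrogen is the second breaking bond. The path opens with an O4-H4 distance of 0.99 Å at the reactant end of the path, and the saddle point has an O4-H4 distance of 1.00 Å at the transition state. The forecast of 1.00 Å for O4-H4 proved exactly right, which counts as a hit.

The three forming bonds are still open at this point. The two carbons of the double bond meet O4 at a C5-O4 distance of 2.29 Å and a C6-O4 distance of 2.15 Å, and the same saddle point has an H4-O3 distance of 1.70 Å. The ring of the product closes with a C5-O4 distance of 1.45 Å at the product end of the path and a C6-O4 distance of 1.46 Å.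

Distances are one measure, and the electron count between the atoms is another. By bond order is meant the Wiberg bond order in the IAO basis, at B3LYP-D3(BJ)/def2-SVP. At the saddle point, the bond order of C5-O4 at the transition state, 0.17, is smaller than that of C6-O4, 0.24, and the bond order of O4-O2 at the transition state, 0.56, is smaller than that of O4-H4, 0.74. Measured against the whole path, O4-O2 has made 42% of its change in bond order at the transition state, while O4-H4 has made 5% of its change in bond order. For the two new bonds to O4, C5-O4 has made 19% of its change in bond order, and C6-O4 has made 27% of its change in bond order. As for the transfer of the hydrogen, along the path H4-O3 and O4-H4 change together, and along the path O4-H4 lags behind O4-O2. On average the several forming and breaking bonds stand at 21% of their change in bond order at the transition state. The blind forecast that the transition state would be early holds: this is an early transition state.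

The frontier orbitals of the two partners come next: the gap from the HOMO of partner A to the LUMO of partner B at B3LYP-D3(BJ)/def2-SVP, 5.2 eV, is smaller than the gap from the HOMO of partner B to the LUMO of partner A at B3LYP-D3(BJ)/def2-SVP, 8.7 eV.

What remains is the energy. What follows is electronic energy at ωB97M-V/def2-TZVP on geometries from B3LYP-D3(BJ)/def2-SVP in the gas phase, with each barrier counted from the separated molecules, wherever nothing else is named. Each partner must be distorted into its saddle-point shape, and the two distorted partners then interact. The 1.8 kcal/mol of electronic energy to distort partner A, the 21.8 kcal/mol of electronic energy to distort partner B and the electronic interaction energy of -19.9 kcal/mol between them add up to the barrier of 3.7 kcal/mol in electronic energy above the separated molecules at B3LYP-D3(BJ)/def2-SVP in the gas phase. For the step as a whole, the calculation gives a reaction energy of -56.4 kcal/mol between the separate, relaxed molecules of the two sides, in electronic energy at ωB97M-V/def2-TZVP//B3LYP-D3(BJ)/def2-SVP in the gas phase. The climb to the saddle point comes out as a 15.8 kcal/mol barrier above the separated molecules, in electronic energy at ωB97M-V/def2-TZVP//B3LYP-D3(BJ)/def2-SVP in the gas phase. The blind forecast of 9.0 kcal/mol for the barrier in electronic energy above the separated molecules at ωB97M-V/def2-TZVP//B3LYP-D3(BJ)/def2-SVP in the gas phase proved 6.8 kcal/mol too low.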